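The reaction `O=[C:1]=[CH:7]Cl.C1CCC(C[CH:4]=[O:9])C1>>O=[C:1]1[C@@H:7](Cl)[C@H:4](CC2CCCC2)[O:9]1` can be read from the groups on its reacting atoms: C7 carries a chlorine atom and one hydrogen, C4 carries one hydrogen and a methylene group, C1 carries a doubly bonded oxygen, and O9 carries nothing beyond its double bond to C4. As drawn, from left to right, this step is a [2+2] cycloaddition of a ketene with a carbonyl compound to a beta-lactone.

The left-hand partner, `O=[C:1]=[CH:7]Cl`, is chloroketene. In it, C1 stands between its carbonyl oxygen and C7, with a double bond to each, so C1 has two neighbours. C7 has three neighbours: C1, the chlorine atom and the hydrogen. The chlorine atom is thus bonded directly to a reacting carbon. The other partner, `[O:9]=[CH:4]CC1CCCC1`, is an aldehyde. Its carbonyl carbon is C4 and its carbonyl oxygen is O9. The methylene group on C4 leads to a cyclopentane ring, whose nearest ring carbon stands two bonds from C4. This side chain holds carbon and hydrogen alone.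

Two bonds join the partners. C7-C4 forms between the ketene carbon that bears chlorine and the aldehyde carbon. C1-O9 forms between the central ketene carbon and the aldehyde oxygen. C7-C1 drops to a single bond, and C4-O9 drops to a single bond. Neither of these two links is lost, and no bond is marked as breaking. The oxygen on C1 remains a carbonyl oxygen.

The product, `O=[C:1]1[O:9][C@@H:4](CC2CCCC2)[C@@H:7]1Cl`, holds a new ring of four members: three carbons and one oxygen. Around this ring the sequence runs C1, C7, C4, O9 and back to C1. C1 now has three neighbours, C7 and C4 have four each, and O9 has two. The ring therefore contains an ester group at C1 and O9. C7 keeps its chlorine atom and its hydrogen, and C4 keeps its hydrogen and the methylene group, so the chlorine atom and the cyclopentylmethyl group stand on neighbouring ring carbons. Both C7 and C4 are stereocentres in the product, each with its configuration specified as drawn.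

Counted from the complex of the two partners, the energies are electronic, at B3LYP-D3(BJ)/def2-SVP in the gas phase; how far a bond has come is measured by the share made of its change in Wiberg bond order from end to end of the path. The barrier comes to 18.4 kcal/mol, the reaction energy to -31.3 kcal/mol. The saddle point has C7-C4 at 2.44 Å (bond order 0.26) and C1-O9 at 1.67 Å (bond order 0.54). At the saddle point the two forming bonds have come 39% of their way on the mean; its class, 342 steps computed alike, has a median of 34%, with eight of ten from 29% to 41%: this step lies inside that span. Halved at the median of their reaction energies, -30.7 kcal/mol, these steps show a median of 32% at the saddle points of the more downhill half and of 36% in the other half: in this class the two halves do not part clearly; this step is of the more downhill half. Three classes computed alike, in the order of their median reaction energies, each with that median and with the median of how far the bonds have come at its saddle points: a loss of carbon dioxide from a dioxazolone to an isocyanate (the Lossen type), 65 steps: -46.0 kcal/mol, 45%; this step's class, 342 steps: -30.7 kcal/mol, 34%; a loss of carbon dioxide from a 1,3,4-oxathiazol-2-one to a nitrile sulfide, 44 steps: +8.6 kcal/mol, 62%.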